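Which groups sit on the reacting atoms? In `C[Si](C)(C)[CH:4]=[N+:8]=[N-:2]` the carbon end of the diazo unit, C4, carries one hydrogen and a trimethylsilyl group. C4 is double-bonded to N8, the middle nitrogen, which bears the formal positive charge, and N8 is double-bonded to N2, the terminal nitrogen, which bears the formal negative charge. In `C[C:3]#[C:5]Br` a triple bond joins C3 and C5. C3 carries a methyl group and C5 carries a bromine atom, and neither of these two carbons bears a hydrogen.

What do these atoms become? The product is `C[Si](C)(C)[C@H:4]1[N:8]=[N:2][C:5](Br)=[C:3]1C`. Five atoms make up its ring, and going round it they are C4, N8, N2, C5 and C3. C4 is now a ring carbon with four different neighbours: the hydrogen, the trimethylsilyl group, N8 and C3. The methyl group stands on C3 and the bromine atom on C5, so the two substituents of the triple bond now sit on a ring double bond.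

Which bonds have to change on the way? C4-C3 forms, which joins the silyl-bearing carbon to the methyl-bearing carbon. N2-C5 forms in the same step, which joins the terminal nitrogen to the bromine-bearing carbon. C4-N8 drops to a single bond, and C3-C5 drops to a double bond. N8 and N2 are joined by a double bond in both drawings. Every atom of the two reactants stays in the product, and the formal charges of the diazo unit are gone from it.

What shape does the step pass through? At the transition state the reacting atoms form a ring of five atoms.

How high is the pass?

Each number in a solvent rests on single points at the gas-phase geometries, in electronic energy at B3LYP-D3(BJ)/def2-SVP, and is set against the gas phase; the barrier is counted from the complex of the two partners; up to 0.5 kcal/mol counts as about the same. In the calculation this step has a barrier of 21.6 kcal/mol in the gas phase.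

Acetonitrile lowers the barrier by 0.7 kcal/mol in the conductor-like model and lowers it by 1.3 kcal/mol in SMD. Toluene lowers the barrier by 0.4 kcal/mol in the conductor-like model and lowers it by 0.8 kcal/mol in SMD: the first counts as about the same as in the gas phase. In the conductor-like model the barrier comes out about the same in acetonitrile and in toluene: 0.3 kcal/mol apart.

Charges are IAO charges. The labelled atoms are C4 with its trimethylsilyl group, N8 and N2 of the diazo unit, and C3 and C5 of the triple bond; at them C4-C3 and N2-C5 form, C4-N8 drops to a single bond and C3-C5 drops to a double bond. At the transition state the labelled atoms bear 0.24 e less charge, signs aside, than at the reactant end of the path. Take 100 steps computed alike whose labelled atoms bear over 0.10 e less charge, signs aside, at the transition state: acetonitrile in the conductor-like model lowers the barrier in 31 of them, leaves it about the same in 36 and raises it in 33; this step is among the 31 with the lower barrier; in SMD acetonitrile lowers this step's barrier.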